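In `C[C@@H:3]1[CH:7]=[C:9](c2ccc(Cl)cc2)[CH2:4][C:8](=O)[O:6]1>>C/[CH:3]=[CH:7]\[C:9](c1ccc(Cl)cc1)=[CH2:4].O=[C:8]=[O:6]`, the ring on the left carries a methyl group on C3, the carbon that also holds the ring oxygen O6. The chlorophenyl group sits on C9, which is joined by a double bond to C7. The methylene carbon C4 links C9 to the carbonyl carbon C8. The lactone ring has six atoms. Two bonds break, C4-C8 and C3-O6. C4-C9 and C7-C3 each rise to a double bond, C9-C7 drops to a single bond, and O6-C8 rises to a double bond in carbon dioxide. As drawn, from left to right, this step is a retro-hetero-Diels-Alder loss of carbon dioxide from a 3,6-dihydro-2-pyranone to a diene.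

From these structures the forecaster expected the substituents to help. The methyl group on C3 should stabilise the positive character growing there as C3-O6 stretches. The aryl group on C9 should stay conjugated with the shifting double bonds and ease the passage. The forecaster concluded that the barrier would lie under that of the parent lactone. For the whole step, the forecaster argued that stable carbon dioxide and a diene conjugated with the aryl ring would outweigh the two lost single bonds and the lost ester group, so the products should lie under the lactone.

Now for energies: energies are given in electronic energy at ωB97M-V/def2-TZVP//B3LYP-D3(BJ)/def2-SVP in the gas phase, unless something else is named, and a barrier is counted from the reactant at its lowest located minimum. At the saddle point for this lactone, the calculation finds a barrier of 48.7 kcal/mol in electronic energy above the reactant at its lowest located minimum at ωB97M-V/def2-TZVP//B3LYP-D3(BJ)/def2-SVP in the gas phase. The blind forecast of 33.0 kcal/mol for the barrier in electronic energy above the reactant at its lowest located minimum at ωB97M-V/def2-TZVP//B3LYP-D3(BJ)/def2-SVP in the gas phase lies 15.7 kcal/mol under the calculated value.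

The step as a whole comes out with a 6.1 kcal/mol reaction energy in electronic energy between the separate, relaxed molecules of the two sides at ωB97M-V/def2-TZVP//B3LYP-D3(BJ)/def2-SVP in the gas phase. The blind forecast of -8.0 kcal/mol for the reaction energy in electronic energy between the separate, relaxed molecules of the two sides at ωB97M-V/def2-TZVP//B3LYP-D3(BJ)/def2-SVP in the gas phase lies 14.1 kcal/mol under the calculated value.

A second starting point for the count is the end of the path itself, with a barrier of 48.7 kcal/mol in electronic energy above the minimum at the reactant end of the path at ωB97M-V/def2-TZVP//B3LYP-D3(BJ)/def2-SVP in the gas phase.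

Next comes the same saddle point under other methods. The barrier in electronic energy above the reactant at its lowest located minimum in the gas phase, always with the saddle point and the minima on both sides as optimised at B3LYP-D3(BJ)/def2-SVP, comes to 42.2 kcal/mol at B3LYP-D3(BJ)/def2-SVP, 47.6 kcal/mol at PBE0-D3(BJ)/def2-SVP, 45.2 kcal/mol at PBE0-D3(BJ)/def2-TZVP, 50.4 kcal/mol at ωB97X-D/def2-SVP and 48.7 kcal/mol at ωB97M-V/def2-TZVP. Taking one method at a time, in electronic energy in the gas phase, the change from B3LYP-D3(BJ)/def2-SVP to PBE0-D3(BJ)/def2-SVP//B3LYP-D3(BJ)/def2-SVP raises the barrier, counted from the reactant at its lowest located minimum, by 5.4 kcal/mol. Next, in electronic energy in the gas phase, the change from B3LYP-D3(BJ)/def2-SVP to PBE0-D3(BJ)/def2-TZVP//B3LYP-D3(BJ)/def2-SVP raises the barrier, counted from the reactant at its lowest located minimum, by 3.0 kcal/mol. Finally, in electronic energy in the gas phase, the change from B3LYP-D3(BJ)/def2-SVP to ωB97X-D/def2-SVP//B3LYP-D3(BJ)/def2-SVP raises the barrier, counted from the reactant at its lowest located minimum, by 8.2 kcal/mol.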